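Read the drawing before anything else: `c1c(/C(=N/OC)C(N[C@@H]2C(=O)N3N(CC=C3[C@@]([NH2+:8]CCC)(OCC(F)(F)F)[O-:9])C2)=O)nc(N)s1.[nH:7]1cccc[c:1]1=[O:10]>>[C@H]1(NC(=O)/C(c2nc(sc2)N)=N\OC)CN2CC=C(N2C1=O)[C@]([OH:9])(OCC(F)(F)F)[NH:8]CCC.c1ccc[c:1]([n:7]1)[OH:10]`. On the left, N8 carries a propyl group, two hydrogens and a formal positive charge, and its fourth bond goes to a tetrahedral carbon. That same carbon holds O9 with a formal negative charge, a trifluoroethoxy group and a carbon of the ring system. The plus and the minus therefore sit on two atoms joined to one carbon. The second molecule, the pyridone, has H7 on N7, and next to N7 stands C1, which bears O10 as a carbonyl oxygen. On the right, the former H7 sits on O9 and the former H8 sits on O10. N8 carries no charge, O9 carries none, and N7 has no hydrogen.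

The change drawn is a proton relay by way of 2-pyridone which converts a zwitterionic tetrahedral adduct into the neutral one.

Two bonds form, O9-H7 and H8-O10, and two break, N8-H8 and N7-H7. The bond O10-C1 becomes single. The pyridone gives up H7 from N7 and takes on H8 at O10.

What does the drawing leave open? At the transition state, how long is each of the four bonds to hydrogen? Do H7 and H8 stand in like positions between their old and new partners, or does one differ from the other? How much bond order remains in each link to nitrogen, and what has become of the carbonyl bond? And how high is the barrier?

Bond orders are of Wiberg's kind, from GFN2-xTB. The optimised reactant has an N8-H8 distance of 1.05 Å at the start of the path and an N7-H7 distance of 1.06 Å in the path's first minimum. What about the saddle point? N8-H8 at the saddle, 1.09 Å, is shorter than N7-H7, 1.35 Å. The same pair carries N8-H8 with a bond order of 0.71 in the transition state and N7-H7 with a bond order of 0.36.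

Now the two new bonds to oxygen. O9-H7 in the transition state, 1.15 Å, is shorter than H8-O10, 1.50 Å. The new pair has O9-H7 with a bond order of 0.50 at the saddle and H8-O10 with a bond order of 0.18. The carbonyl bond of the pyridone shows O10-C1 with a bond order of 1.39. On the far side of the saddle point, the product has an O9-H7 separation of 0.99 Å at the path's product end and an H8-O10 distance of 1.01 Å at the product end of the path.

That leaves the energy. The zero is the reactant-side minimum, in gas-phase free energy (298 K, 1 atm, Grimme's treatment of low modes), where nothing else is named; at the start of the path the molecules lie together as one complex. Both energies and geometries were produced by the neural network potential OrbMol v2. How high is the climb for this four-bond change? The calculation gives a barrier that comes to 1.2 kcal/mol. And how do the two sides of the step compare? Between them stands a reaction energy that comes to -1.0 kcal/mol from the first minimum to the last, where the products stay together as one complex. The path was traced from one starting conformer. The potential was built to copy ωB97M-V with def2-TZVPD. The energy of the saddle point was lowered by three tenths of a kcal/mol, to match DFT on similar steps.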